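The forecaster could see the two structures, the bonds that change, the level and the medium, and it saw no number of the calculation. The step as drawn is `N=[C:5](N)[NH2:6].C/[N:9]=[CH:7]\O>>[H]/N=[C:5](/N)[N:9](C)[CH:7](O)[NH2:6]`. Partner A is `C/[N:9]=[CH:7]\O`, which bears C7 and N9, and partner B is `N=[C:5](N)[NH2:6]`, which bears C5 and N6. As drawn, C7-N6 and N9-C5 form, C5-N6 breaks and C7-N9 drops to a single bond. The reacting atoms C5, N6, C7 and N9 form a ring of four atoms at the transition state.

The forecaster pictured a substitution at C5 seen from partner B and an addition across C7-N9 seen from partner A. It reasoned that the orbitals of a four-atom cycle would align poorly. It also reasoned that C7 would have to rehybridize toward a tetrahedral centre bearing the hydroxyl group, N9 and N6. The forecaster thought the hydroxyl group and the nitrogen groups left on C5 would offer limited help. The forecaster judged that nothing on either partner would polarize the exchange strongly. It concluded that the barrier would be that of a four-centre group transfer between neutral partners. The forecaster reasoned that the two ends of the path would lie close in energy, and it concluded that the transition state would be central. It expected C5-N6 to be stretched past a normal single bond and still unsevered. The forecaster thought C5 would be an electron-poor centre inviting early approach by nitrogen, and it expected N9-C5 to be already developed at the transition state.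

The calculation can now be taken one bond at a time. The breaking bond starts from a C5-N6 distance of 1.38 Å at the reactant end of the path. The saddle point of the calculation has a C5-N6 distance of 1.57 Å at the transition state. The forecast of 1.95 Å for C5-N6 is 0.38 Å longer than the calculated value. The bond that closes on C5 ends at an N9-C5 distance of 1.45 Å at the product end of the path. The computed saddle point has an N9-C5 distance of 2.07 Å at the transition state. The forecast of 1.75 Å for N9-C5 is 0.32 Å shorter than the calculated value. The remaining new bond ends at a C7-N6 distance of 1.44 Å at the product end of the path, and the saddle point has a C7-N6 distance of 1.57 Å at the transition state.

How far has each bond come? Bond orders are Wiberg bond orders in the IAO basis and charges are IAO charges, at B3LYP-D3(BJ)/def2-SVP. The saddle point carries a C7-N6 bond order of 0.79 at the transition state and an N9-C5 bond order of 0.31. Beside these stand a C5-N6 bond order of 0.77 and a C7-N9 bond order of 1.15. Set against the two ends of the path, C7-N6 has made 77% of its change in bond order. For the other two bonds, N9-C5 has made 32% of its change in bond order, and C5-N6 has made 33% of its change in bond order. On average the three forming and breaking bonds stand at 48% of their change in bond order. The blind forecast that the transition state would be central holds: the transition state is central.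

For the frontier orbitals of the two partners, the gap from the HOMO of partner A to the LUMO of partner B at B3LYP-D3(BJ)/def2-SVP, 8.1 eV, is larger than the gap from the HOMO of partner B to the LUMO of partner A at B3LYP-D3(BJ)/def2-SVP, 6.8 eV.

What remains is the height of the step. What follows is electronic energy at M06-2X/def2-TZVP on geometries from B3LYP-D3(BJ)/def2-SVP in the gas phase wherever nothing else is named, with each barrier counted from the complex of the two partners. The calculation places the saddle point at a 65.0 kcal/mol barrier in electronic energy above the complex of the two partners at M06-2X/def2-TZVP//B3LYP-D3(BJ)/def2-SVP in the gas phase. The blind forecast of 42.0 kcal/mol for the barrier in electronic energy above the complex of the two partners at M06-2X/def2-TZVP//B3LYP-D3(BJ)/def2-SVP in the gas phase lies 23.0 kcal/mol under the calculated value.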